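`CCC/[C:3]([C:9](C(F)(F)F)=[O:1])=[C:8](\C)[O:4][C:6](C)=O`

Let us start with what hangs on the atoms that matter. C3 carries the propyl chain and stands between C8 and C9. C8 bears a methyl group and the oxygen O4, and O4 carries an acetyl group through its carbonyl carbon C6. C9 bears the trifluoromethyl group and the carbonyl oxygen O1. We write the step on the board like this: `CCC/[C:3]([C:9](C(F)(F)F)=[O:1])=[C:8](\C)[O:4][C:6](C)=O>>CCC/[C:3](=[C:9](\C(F)(F)F)[O:1][C:6](C)=O)[C:8](C)=[O:4]`. The step drawn here, read from left to right, is a 1,5-shift of an acyl group between the two oxygens of an enol ester of a 1,3-dicarbonyl compound.

Reading across the arrow, O1-C6 forms and O4-C6 breaks, so the acetyl group moves from O4 to O1. C9-C3 rises to a double bond and C8-O4 rises to a double bond. O1-C9 drops to a single bond, and so does C3-C8. On the right, then, C9 is the enol carbon with the trifluoromethyl group and the acetate on it, and C8 is a ketone carbon with its methyl group.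

We locate the saddle point and the minima on both sides at B3LYP-D3(BJ)/def2-SVP, and every other level is a single point on those geometries. So what do we want to ask? How high is the barrier for this acetyl transfer? How much does that number differ when we change the functional or the basis set? And where do the two sides of the reaction lie relative to each other?

Barriers are counted from the reactant at its lowest located minimum; unless something else is named they are given in electronic energy, in the gas phase, at B3LYP-D3(BJ)/def2-SVP. The calculation gives the step a barrier in electronic energy above the reactant at its lowest located minimum at B3LYP-D3(BJ)/def2-SVP in the gas phase that comes to 13.3 kcal/mol. On the same basis set, our next level yields a barrier in electronic energy above the reactant at its lowest located minimum at B3LYP/def2-SVP//B3LYP-D3(BJ)/def2-SVP in the gas phase that comes to 13.4 kcal/mol. With the other basis set, the step shows a barrier in electronic energy above the reactant at its lowest located minimum at B3LYP-D3(BJ)/def2-TZVP//B3LYP-D3(BJ)/def2-SVP in the gas phase that comes to 13.4 kcal/mol. Our remaining level brings in a different functional on that basis set, and there we find a barrier in electronic energy above the reactant at its lowest located minimum at PBE0-D3(BJ)/def2-TZVP//B3LYP-D3(BJ)/def2-SVP in the gas phase that comes to 13.2 kcal/mol.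

Now the two sides of the arrow. For the optimised minima, we have a 0.0 kcal/mol reaction energy in electronic energy between the separate, relaxed molecules of the two sides at B3LYP-D3(BJ)/def2-SVP in the gas phase. The next level on our list returns a 0.1 kcal/mol reaction energy in electronic energy between the separate, relaxed molecules of the two sides at B3LYP/def2-SVP//B3LYP-D3(BJ)/def2-SVP in the gas phase. With the other basis set, we write down a 0.1 kcal/mol reaction energy in electronic energy between the separate, relaxed molecules of the two sides at B3LYP-D3(BJ)/def2-TZVP//B3LYP-D3(BJ)/def2-SVP in the gas phase. The different functional leaves us with a 0.1 kcal/mol reaction energy in electronic energy between the separate, relaxed molecules of the two sides at PBE0-D3(BJ)/def2-TZVP//B3LYP-D3(BJ)/def2-SVP in the gas phase.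

Let us now hold each barrier up against the level that produced the geometries, in the order we took them. Beginning on the same basis set, set against B3LYP-D3(BJ)/def2-SVP, B3LYP/def2-SVP//B3LYP-D3(BJ)/def2-SVP moves the barrier, counted from the reactant at its lowest located minimum, by 0.1 kcal/mol, which counts as about the same, both in electronic energy in the gas phase. Turning to the other basis set, set against B3LYP-D3(BJ)/def2-SVP, B3LYP-D3(BJ)/def2-TZVP//B3LYP-D3(BJ)/def2-SVP moves the barrier, counted from the reactant at its lowest located minimum, by 0.1 kcal/mol, which counts as about the same, both in electronic energy in the gas phase. And for the different functional, set against B3LYP-D3(BJ)/def2-SVP, PBE0-D3(BJ)/def2-TZVP//B3LYP-D3(BJ)/def2-SVP moves the barrier, counted from the reactant at its lowest located minimum, by 0.1 kcal/mol, which counts as about the same, both in electronic energy in the gas phase.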